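`O=[S:7]1(=O)[CH2:9][CH:10]=[CH:5][C:3](c2c(F)c(F)c(F)c(F)c2F)=[CH:6][CH2:1]1`

Start with the sulfur, everyone, and read the drawing outward from it. You see S7 carrying two oxygens and closing a seven-membered ring. On either side of S7 sits a methylene carbon, C9 on one hand and C1 on the other. Each of these has a neighbour in a double bond: C9 is joined to C10, which is doubly bonded to C5, and C1 is joined to C6, which is doubly bonded to C3. C5 and C3 are linked by a single bond, so the two double bonds of the ring are conjugated. C3 carries the one substituent on the ring carbons, a benzene ring with five fluorines. Here is the reaction as drawn: `O=[S:7]1(=O)[CH2:9][CH:10]=[CH:5][C:3](c2c(F)c(F)c(F)c(F)c2F)=[CH:6][CH2:1]1>>O=[S:7]=O.Fc1c(F)c(F)c(/[C:3](=[CH:5]/[CH:10]=[CH2:9])[CH:6]=[CH2:1])c(F)c1F`.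

As drawn, from left to right, this step is a cheletropic loss of sulfur dioxide from a 2,7-dihydrothiepine 1,1-dioxide to a hexa-1,3,5-triene whose middle double bond is cis along the chain.

Now count what has to change in the drawing. C9-S7 and C1-S7 break, and the sulfur departs with both of its oxygens as a small molecule of its own. C9-C10 rises to a double bond, C5-C3 rises to a double bond, and C6-C1 rises to a double bond. C10-C5 drops to a single bond, and C3-C6 drops to a single bond. The fluorinated ring stays attached at C3 on the open chain.

You need two conventions for the path. In this text, energies are given in electronic energy at B3LYP-D3(BJ)/def2-SVP in the gas phase, unless something else is named, and a barrier is counted from the minimum at the reactant end of the path. Likewise, by bond order is meant the Wiberg bond order in the IAO basis, by charge the IAO charge.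

Keep your eye on C9 and C1, the two carbons that hold S7 in the ring. How far does each stand from S7 on the way to the top? At 26% of the stretch of the path in which the bonds change the electronic energy at B3LYP-D3(BJ)/def2-SVP in the gas phase is 15.9 kcal/mol above the minimum at the reactant end of the path, with C9-S7 at 2.02 Å (bond order 0.57), C1-S7 at 2.25 Å (0.44).

Where does the transition state lie? The transition state comes at 47% of the stretch of the path in which the bonds change. And how high is it? The calculation gives a barrier of 20.7 kcal/mol in electronic energy above the minimum at the reactant end of the path at B3LYP-D3(BJ)/def2-SVP in the gas phase. Beside that figure stands a barrier of 37.7 kcal/mol in electronic energy above the minimum at the reactant end of the path at ωB97M-V/def2-TZVP//B3LYP-D3(BJ)/def2-SVP in the gas phase. How far have the bond changes come at that saddle point? Judged by how far the bond changes have come at the transition state, 66% on average (under 40% early, over 60% late), the transition state is late; the per cent of the stretch says where it lies on the way, which is another measure. Along the path the bonds change in one stage.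

Return once more to C9, C1 and S7. At 97% of the stretch of the path in which the bonds change the electronic energy at B3LYP-D3(BJ)/def2-SVP in the gas phase is 16.7 kcal/mol above the minimum at the reactant end of the path, with C9-S7 at 2.74 Å (bond order 0.08), C1-S7 at 2.94 Å (0.03). The point at 97% of that stretch is not the path's end: its energy stands 3.1 kcal/mol above the minimum at the product end of the path. For the whole step you have a reaction energy in electronic energy between the minima at the two ends of the path at B3LYP-D3(BJ)/def2-SVP in the gas phase that comes to 13.6 kcal/mol. B3LYP-D3(BJ)/def2-SVP puts this step's reaction energy too low: on the same geometries ωB97M-V/def2-TZVP gives +23.5 kcal/mol.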